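`F[c:7]1nc[cH:4][n:2][n:6]1.FC(F)(F)c1cccc(C[C:5]#[CH:9])c1`

Two carbon-carbon bonds, C7-C9 and C4-C5, have to be made and two ring bonds, C7-N6 and N2-C4, have to be broken in `F[c:7]1nc[cH:4][n:2][n:6]1.FC(F)(F)c1cccc(C[C:5]#[CH:9])c1>>FC(F)(F)c1cccc(C[c:5]2[cH:4]cn[c:7](F)[cH:9]2)c1.[N:2]#[N:6]`. The six-membered ring of `F[c:7]1nc[cH:4][n:2][n:6]1` holds three nitrogen atoms and carries fluorine on C7. The alkyne `[CH:9]#[C:5]Cc1cccc(C(F)(F)F)c1` offers C5, which carries the methylene link to the trifluoromethyl-substituted ring, and the terminal carbon C9. N2 and N6 leave as dinitrogen, and C4, C5, C7 and C9 end up in a new six-membered ring that holds the one remaining nitrogen atom.

Three things need settling before any figure can be trusted. Do these changes belong to one step, or does a minimum stand between them? How high is the barrier, and counted from where? And how much of that figure depends on the method and the medium?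

The step drawn here, read from left to right, is a Diels-Alder reaction of a triazine or pyridazine with an alkyne in which dinitrogen leaves in the same kinetic step. From the saddle point the path followed at this level leads down to the aromatic ring and dinitrogen; at the bicyclic adduct's geometry, far below the saddle point, it crosses a nearly flat shelf, falling only a little, without stopping at a minimum: on this path cycloaddition and loss of dinitrogen are one step.

Now the height, and a height needs a convention. The setting, unless another is named: electronic energy, ωB97M-V/def2-TZVP//B3LYP-D3(BJ)/def2-SVP, the gas phase, with a barrier measured from the separated molecules. The climb to the saddle point comes out as a barrier of 21.7 kcal/mol in electronic energy above the separated molecules at ωB97M-V/def2-TZVP//B3LYP-D3(BJ)/def2-SVP in the gas phase.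

Is that the only honest count? The reactant end of the path is a minimum of its own, the complex of the two partners. The saddle point stays the same one; only the zero moves. From that complex, the calculation finds a barrier of 29.9 kcal/mol in electronic energy above the complex of the two partners at ωB97M-V/def2-TZVP//B3LYP-D3(BJ)/def2-SVP in the gas phase.

How far apart do the two zeros lie where the geometries themselves were optimised? Counted from the complex of the two partners the barrier in electronic energy at B3LYP-D3(BJ)/def2-SVP in the gas phase is 11.3 kcal/mol higher than counted from the separated molecules. Keep basis-set superposition in mind: with a double-zeta basis, partners that sit close use each other's basis functions, so the complex and the saddle point both come out a few kcal/mol too low relative to the separated molecules.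

Next comes the method, with every structure held fixed. What does each one make of the same saddle point? With the saddle point and the minima on both sides kept as optimised at B3LYP-D3(BJ)/def2-SVP, the barrier in electronic energy above the separated molecules in the gas phase comes to 17.9 kcal/mol at B3LYP-D3(BJ)/def2-SVP, 18.4 kcal/mol at M06-2X/6-31G(d), 17.8 kcal/mol at PBE0-D3(BJ)/def2-TZVP and 21.7 kcal/mol at ωB97M-V/def2-TZVP. Each of these values still has to be checked against the reference method of the geometries. Set against B3LYP-D3(BJ)/def2-SVP, M06-2X/6-31G(d)//B3LYP-D3(BJ)/def2-SVP moves the barrier, counted from the separated molecules, by 0.5 kcal/mol: the two values count as about the same; both barriers are in electronic energy in the gas phase. The same check applies to the third method. Set against B3LYP-D3(BJ)/def2-SVP, PBE0-D3(BJ)/def2-TZVP//B3LYP-D3(BJ)/def2-SVP moves the barrier, counted from the separated molecules, by 0.1 kcal/mol: the two values count as about the same; both barriers are in electronic energy in the gas phase.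

What remains is the surrounding medium, tried with two continuum models for each of two solvents. For the first solvent, at B3LYP-D3(BJ)/def2-SVP, in electronic energy, a conductor-like polarizable continuum model of acetonitrile in place of the gas phase moves the barrier, counted from the separated molecules, by 0.9 kcal/mol: the two values count as about the same, while at B3LYP-D3(BJ)/def2-SVP, in electronic energy, the SMD (solvation model based on density) continuum model of acetonitrile in place of the gas phase raises the barrier, counted from the separated molecules, by 2.1 kcal/mol. For the second solvent, at B3LYP-D3(BJ)/def2-SVP, in electronic energy, a conductor-like polarizable continuum model of toluene in place of the gas phase moves the barrier, counted from the separated molecules, by 0.6 kcal/mol: the two values count as about the same, while at B3LYP-D3(BJ)/def2-SVP, in electronic energy, the SMD (solvation model based on density) continuum model of toluene in place of the gas phase raises the barrier, counted from the separated molecules, by 2.3 kcal/mol.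

Where does the step lead?

The path shows a -95.8 kcal/mol reaction energy in electronic energy between the minima at the two ends of the path at ωB97M-V/def2-TZVP//B3LYP-D3(BJ)/def2-SVP in the gas phase. It also shows a -91.7 kcal/mol reaction energy in electronic energy between the minima at the two ends of the path at B3LYP-D3(BJ)/def2-SVP in the gas phase.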